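The question is how high the barrier of this step stands, and what that figure becomes when the kind of energy or the level of theory changes. The step as drawn is `FC(F)(F)/[CH:6]=[CH:1]/COC/[CH:4]=[CH:7]/[C:8](F)=[CH2:5]>>FC(F)(F)[C@@H:6]1[CH2:5][C:8](F)=[CH:7][C@H:4]2COC[C@H:1]21`. A trifluoromethyl group sits on C6, and a fluorine sits on C8, the neighbour of the terminal carbon C5. A tether of methylene, oxygen and methylene joins C1 to C4. Two bonds form, C5-C6 and C4-C1. C6-C1, C7-C4 and C5-C8 each drop to a single bond, and C8-C7 rises to a double bond. The product as drawn holds a six-membered carbocycle fused to a five-membered ring that contains the oxygen. The ring fusion at the saddle point is cis. As drawn, from left to right, this step is an intramolecular Diels-Alder reaction.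

The forecaster reasoned that the trifluoromethyl group should lower the empty orbital of the C6-C1 double bond and favour the electronic demand. The forecaster reasoned that the extended chain would have to fold so that C1 came over C4 and C6 over C5. It expected the short tether to twist the diene and add to the barrier. The forecaster reasoned that turning two pi bonds into two sigma bonds should release much energy. It expected the new cis-fused bicycle to pay back part of that gain.

The setting, unless another is named: electronic energy, ωB97M-V/def2-TZVP//B3LYP-D3(BJ)/def2-SVP, the gas phase, with a barrier measured from the reactant at its lowest located minimum. The calculation finds a barrier of 27.6 kcal/mol above the reactant at its lowest located minimum, in electronic energy at ωB97M-V/def2-TZVP//B3LYP-D3(BJ)/def2-SVP in the gas phase. The blind forecast of 23.0 kcal/mol for the barrier in electronic energy above the reactant at its lowest located minimum at ωB97M-V/def2-TZVP//B3LYP-D3(BJ)/def2-SVP in the gas phase lies 4.6 kcal/mol under the calculated value.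

Now the kinds of energy, starting from that bare electronic value. With the zero-point term comes a barrier of 28.1 kcal/mol above the reactant at its lowest located minimum, in electronic energy with zero-point energy at ωB97M-V/def2-TZVP//B3LYP-D3(BJ)/def2-SVP in the gas phase. Enthalpy gives a barrier of 26.9 kcal/mol above the reactant at its lowest located minimum, in enthalpy at ωB97M-V/def2-TZVP//B3LYP-D3(BJ)/def2-SVP in the gas phase. The free energy of activation is the difference in free energy between the saddle point and the reactant, the quantity that a rate constant depends on. The harmonic treatment yields a barrier of 31.6 kcal/mol above the reactant at its lowest located minimum, in free energy (harmonic, 1 atm) at ωB97M-V/def2-TZVP//B3LYP-D3(BJ)/def2-SVP in the gas phase. Treating the low modes after Grimme yields a barrier of 30.3 kcal/mol above the reactant at its lowest located minimum, in free energy (low modes after Grimme, 1 atm) at ωB97M-V/def2-TZVP//B3LYP-D3(BJ)/def2-SVP in the gas phase. On the molar standard state, the harmonic treatment stands at a barrier of 31.6 kcal/mol above the reactant at its lowest located minimum, in free energy (harmonic, 1 M) at ωB97M-V/def2-TZVP//B3LYP-D3(BJ)/def2-SVP in the gas phase. The low-mode treatment on that state stands at a barrier of 30.3 kcal/mol above the reactant at its lowest located minimum, in free energy (low modes after Grimme, 1 M) at ωB97M-V/def2-TZVP//B3LYP-D3(BJ)/def2-SVP in the gas phase.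

The level of theory is the other thing to vary. Keeping the structures of the saddle point and of the minima on both sides as B3LYP-D3(BJ)/def2-SVP gave them, the barrier in electronic energy above the reactant at its lowest located minimum in the gas phase is 22.7 kcal/mol at B3LYP-D3(BJ)/def2-SVP, 25.8 kcal/mol at M06-2X/6-311+G(d,p), 27.3 kcal/mol at ωB97X-D/6-311+G(d,p), 26.2 kcal/mol at ωB97X-D/def2-SVP and 27.6 kcal/mol at ωB97M-V/def2-TZVP. Each of three levels then has its own shift. Set against B3LYP-D3(BJ)/def2-SVP, M06-2X/6-311+G(d,p)//B3LYP-D3(BJ)/def2-SVP raises the barrier, counted from the reactant at its lowest located minimum, by 3.1 kcal/mol; both barriers are in electronic energy in the gas phase. Set against B3LYP-D3(BJ)/def2-SVP, ωB97X-D/def2-SVP//B3LYP-D3(BJ)/def2-SVP raises the barrier, counted from the reactant at its lowest located minimum, by 3.5 kcal/mol; both barriers are in electronic energy in the gas phase. Set against B3LYP-D3(BJ)/def2-SVP, ωB97X-D/6-311+G(d,p)//B3LYP-D3(BJ)/def2-SVP raises the barrier, counted from the reactant at its lowest located minimum, by 4.6 kcal/mol; both barriers are in electronic energy in the gas phase.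

Last comes the place where the step leads. The path ends with a -44.8 kcal/mol reaction energy between the minima at the two ends of the path, in electronic energy at ωB97M-V/def2-TZVP//B3LYP-D3(BJ)/def2-SVP in the gas phase. The geometry's own level gives a -41.7 kcal/mol reaction energy between the minima at the two ends of the path, in electronic energy at B3LYP-D3(BJ)/def2-SVP in the gas phase. Reactant and product show a -40.6 kcal/mol reaction energy between the reactant and the product, each at its lowest located minimum, in electronic energy at ωB97M-V/def2-TZVP//B3LYP-D3(BJ)/def2-SVP in the gas phase. The blind forecast of -37.0 kcal/mol for the reaction energy in electronic energy between the reactant and the product, each at its lowest located minimum at ωB97M-V/def2-TZVP//B3LYP-D3(BJ)/def2-SVP in the gas phase lies 3.6 kcal/mol over the calculated value.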